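`[c:1]1(sc(nc1-c1ccccc1)-c1ccccc1)[NH:4][C:3](=[O:2])[C:7](F)([F:6])F`

I begin at C3-N4, the bond that turns. I draw the molecule: `[c:1]1(sc(nc1-c1ccccc1)-c1ccccc1)[NH:4][C:3](=[O:2])[C:7](F)([F:6])F`. The motion is a rotation about the carbon-nitrogen bond in an N-aryl amide. I read the neighbours: C3 holds O2 and C7, the carbon of a trifluoromethyl group, and N4 holds H4 and C1, a carbon of a thiazole ring with phenyl groups on it. A neural network potential named OrbMol v2 yielded both geometries and energies.

The forecaster read the start as the ordinary amide arrangement, with the thiazole lying almost flat, its sulfur near O2 and H4 near the fluorines, and judged that form unusually well stabilised. At the end, the forecaster saw the thiazole, already pressed by its neighbouring phenyl, pushed against the trifluoromethyl group and forced to twist, giving up its share of the nitrogen electrons and its sulfur contact. That reasoning put the end clearly uphill, further than in a simple anilide. For the saddle point, the forecaster pictured the nitrogen lone pair leaving the carbonyl and the nitrogen going pyramidal, with the withdrawing trifluoromethyl group making that loss dearer. The aryl group, competing for the same lone pair, was taken to pull the other way, and the lost sulfur contact to add a little back. The barrier was placed at about the level of a gas-phase anilide or slightly above. The axis was pictured stretching almost to a single bond at the saddle point.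

I start with the energies. The zero is the first minimum, in gas-phase electronic energy. I get a barrier of 20.0 kcal/mol. The path was followed from a single initial conformer. The guess for the barrier, 17.0 kcal/mol, turned out 3.0 kcal/mol too low. The second minimum sits 4.2 kcal/mol above the first. The forecast of 7.0 kcal/mol for end minus start lay 2.8 kcal/mol too high. I also read off a return barrier of 15.8 kcal/mol.

Now I follow the atoms. C1 and H4 trade places: C1 is on the side of O2 before the turn, H4 after the turn. At the transition state the torsion O2-C3-N4-H4 comes to 67°; it is about -175° before the turn and about 0° after the turn. The torsion O2-C3-N4-C1 reads -62° at the saddle, against about 0° before the turn and about 175° after the turn. At the saddle point C1 and H4 straddle the carbonyl plane and lean toward O2.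

I check the bond itself. C3-N4 comes to 1.43 Å in the transition structure, against 1.35 Å before the turn and 1.36 Å after the turn. For the axis at the transition state the guess, 1.43 Å, equals what was computed. The angle sum at N4 reads about 340° in the transition state, against 360° before the turn and 360° after the turn. At the saddle point C3-O2 stands at 1.19 Å; it is 1.21 Å before the turn and 1.20 Å after the turn.

Then I look outward. N4-C1 turns as well on the way. The group joined through C3-C7 turns as well. Before the turn the dihedral angle O2-C3-C7-F6 is about -65°, at the transition state -123°, after the turn about -115°. The potential was trained to match ωB97M-V in def2-TZVPD. I turn to the route itself. Just one of the two ways over the top was followed.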